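`Br[C:1]#[N+:4][O-:6].CC[C:7](C(C)(C)C)=[S:5]>>CC[C@@:7]1(C(C)(C)C)[O:6][N:4]=[C:1](Br)[S:5]1`

`Cl[C:1]#[N+:4][O-:6].CC[C:7](C(C)(C)C)=[S:5]>>CC[C@:7]1(C(C)(C)C)[O:6][N:4]=[C:1](Cl)[S:5]1`

The two reactions shown share their class: either one, taken from left to right as drawn, is a 1,3-dipolar cycloaddition of a nitrile oxide to a thiocarbonyl group.

The one change between the two reactions is the halogen: bromine in the bromo member, chlorine in the chloro member. On the left-hand side of each stand two molecules. One is the nitrile oxide, a chain of C1, N4 and O6 with a positive formal charge on N4 and a negative one on O6. The other is a thioketone whose thiocarbonyl carbon C7 carries an ethyl and a tert-butyl group and is double-bonded to S5. On the right-hand side stands one molecule, a ring of five atoms running C1, S5, C7, O6, N4 and back to C1, with no formal charges. Two bonds are new there: C1-S5 forms, and O6-C7 forms. S5-C7 drops to a single bond. C1-N4, a triple bond on the left, is a double bond on the right. No pair of atoms bonded on the left is left unbonded on the right. The halogen sits directly on C1, an atom whose bonds change: on the left at the end of the chain, on the right on the ring carbon between S5 and N4.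

The four reaction energies are computed at B3LYP-D3(BJ)/def2-SVP for the gas phase; which member has the lower, that is the more negative, reaction energy is said only for differences above 1.0 kcal/mol; one definition serves both members: right-hand side less left-hand side, taken between the separate, relaxed molecules of the two sides; the four numbers rest on the structures optimised at B3LYP-D3(BJ)/def2-SVP, on which the harmonic frequencies are computed at the same level; in the free energies the temperature is 298.15 K and each molecule is an ideal gas at 1 atm; both reactions join two molecules into one; the entropy lost with the free motion of two molecules enters only the free energy, with a plus sign.

In electronic energy the bromo member shows a reaction energy of -48.2 kcal/mol, the chloro member one of -50.7 kcal/mol; the two differ by 2.5 kcal/mol, with the chloro member the lower.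

The bromo member's reaction energy in free energy amounts to -32.0 kcal/mol, the chloro member's to -33.2 kcal/mol: the chloro member is lower in reaction energy by 1.2 kcal/mol.

The chloro member's reaction energy less the bromo member's equals the energy of an exchange on paper, in which the chloro member's reaction runs forwards and the bromo member's backwards.

The step from electronic energy to free energy changes the reaction energy of the bromo member by +16.2 kcal/mol and that of the chloro member by +17.5 kcal/mol; the difference reads -2.5 kcal/mol in electronic energy and -1.2 kcal/mol in free energy and so changes by 1.3 kcal/mol.

In this class, where 83 pairs of 59 reactions are counted, a reaction energy shifts by 16.4 kcal/mol in the median, a difference by 0.8 kcal/mol (sizes only); eight in ten differences change by 1.0 kcal/mol at most; a lower member is named in electronic energy in 55 pairs; in free energy that member stays lower in 53, gives way in none, and the call is too close in 2; the pairs counted for the class include this pair.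

Looking ahead to the next pair of this class, take the difference in free energy to be its value in electronic energy: within 1.0 kcal/mol of that value eight times out of ten; the ranking is kept in 53 of 55 ranked pairs; a difference changes by 0.8 kcal/mol in the median, a reaction energy on its own shifts by 16.4 kcal/mol: at least twice as much; the accuracy of the harmonic treatment is not what these counts test.

This pair: a change of 1.3 kcal/mol in the difference, outside the 1.0 kcal/mol that covers eight pairs in ten; the ranking is the same both times: the chloro member lies lower in electronic energy and in free energy.

How often such an estimate holds was counted on some computed cases of the class; for further cases it may hold less often.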